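`Fc1c(F)c(F)c([N:6]=[N+:7]=[N-:3])c(F)c1F.c1coc([C:1]#[CH:2])c1`

Let us begin with what the drawing tells us. N6 carries a pentafluorophenyl ring, N7 is the middle nitrogen of the azide, and N3 is its free end. On the other partner, C1 carries a furan ring and C2 is the terminal carbon with its hydrogen. Here is the step as drawn: `Fc1c(F)c(F)c([N:6]=[N+:7]=[N-:3])c(F)c1F.c1coc([C:1]#[CH:2])c1>>Fc1c(F)c(F)c(-[n:6]2[n:7][n:3][c:1](-c3ccco3)[cH:2]2)c(F)c1F`. Two new bonds form, N6-C2 and N3-C1. The product carries a five-membered ring of three nitrogens and two carbons.

As drawn, from left to right, this step is a 1,3-dipolar cycloaddition of an azide to an alkyne.

What would someone with only these structures expect? The forecaster reasoned that the pentafluorophenyl ring should lower the unoccupied orbitals of the azide. The forecaster reasoned that the furan ring should raise the filled orbitals of the alkyne. That pairing should reduce the barrier. Both partners would still have to distort considerably, and the step should remain fairly demanding. The forecaster argued that two pi bonds would be traded for two sigma bonds. The new ring should therefore make the step strongly exothermic.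

Now we need a convention for the board. The setting, unless another is named: electronic energy, ωB97M-V/def2-TZVP//B3LYP-D3(BJ)/def2-SVP, the gas phase, with a barrier measured from the separated molecules.

For this saddle point the calculation gives a barrier of 17.1 kcal/mol above the separated molecules, in electronic energy at ωB97M-V/def2-TZVP//B3LYP-D3(BJ)/def2-SVP in the gas phase. On the height of the climb, the blind forecast of 22.0 kcal/mol for the barrier in electronic energy above the separated molecules at ωB97M-V/def2-TZVP//B3LYP-D3(BJ)/def2-SVP in the gas phase lies 4.9 kcal/mol over the calculated value.

Let us now walk along the kinds of energy, one column at a time. The zero-point column holds a barrier of 17.6 kcal/mol above the separated molecules, in electronic energy with zero-point energy at ωB97M-V/def2-TZVP//B3LYP-D3(BJ)/def2-SVP in the gas phase. Beside it we write a barrier of 17.5 kcal/mol above the separated molecules, in enthalpy at ωB97M-V/def2-TZVP//B3LYP-D3(BJ)/def2-SVP in the gas phase.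

The free energy of activation is the free-energy difference between the saddle point and the starting molecules, the quantity that enters a rate constant.

Our next entry is a barrier of 28.7 kcal/mol above the separated molecules, in free energy (harmonic, 1 atm) at ωB97M-V/def2-TZVP//B3LYP-D3(BJ)/def2-SVP in the gas phase. The treatment of the low modes brings us to a barrier of 30.8 kcal/mol above the separated molecules, in free energy (low modes after Grimme, 1 atm) at ωB97M-V/def2-TZVP//B3LYP-D3(BJ)/def2-SVP in the gas phase. The standard state is our next choice, and there we find a barrier of 26.8 kcal/mol above the separated molecules, in free energy (harmonic, 1 M) at ωB97M-V/def2-TZVP//B3LYP-D3(BJ)/def2-SVP in the gas phase. With both choices made, the column shows a barrier of 28.9 kcal/mol above the separated molecules, in free energy (low modes after Grimme, 1 M) at ωB97M-V/def2-TZVP//B3LYP-D3(BJ)/def2-SVP in the gas phase.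

Now let us move the zero of the count, since the two partners can also start from the complex they form. Counted that way, the saddle point stands at a barrier of 25.5 kcal/mol above the complex of the two partners, in electronic energy at ωB97M-V/def2-TZVP//B3LYP-D3(BJ)/def2-SVP in the gas phase. In the free-energy column we write a barrier of 25.2 kcal/mol above the complex of the two partners, in free energy (harmonic, 1 atm) at ωB97M-V/def2-TZVP//B3LYP-D3(BJ)/def2-SVP in the gas phase.

That leaves the place where the step leads.

The path ends with a reaction energy that comes to -63.7 kcal/mol between the minima at the two ends of the path, in electronic energy at ωB97M-V/def2-TZVP//B3LYP-D3(BJ)/def2-SVP in the gas phase.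

The smaller basis gives a reaction energy that comes to -60.0 kcal/mol between the minima at the two ends of the path, in electronic energy at B3LYP-D3(BJ)/def2-SVP in the gas phase.

The separated species show a reaction energy that comes to -72.2 kcal/mol between the separate, relaxed molecules of the two sides, in electronic energy at ωB97M-V/def2-TZVP//B3LYP-D3(BJ)/def2-SVP in the gas phase.

The blind forecast of -61.0 kcal/mol for the reaction energy in electronic energy between the separate, relaxed molecules of the two sides at ωB97M-V/def2-TZVP//B3LYP-D3(BJ)/def2-SVP in the gas phase lies 11.2 kcal/mol over the calculated value.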